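What bonds change in the step `c1(O)c(O)ccc(/[CH:4]=[CH:1]/C(/C=C(/C=C/c2ccc(cc2)O)O)=O)c1.[cH:2]1[cH:8][cH:3][cH:9]o1>>c1cc(/C=C/C(=C/C(=O)[C@@H:1]2[C@@H:2]3O[C@@H:9]([CH:3]=[CH:8]3)[C@H:4]2c2cc(O)c(O)cc2)O)ccc1O`, and how high is its barrier?

The substrate is `C(/C(=C/C(/[CH:1]=[CH:4]/c1ccc(c(O)c1)O)=O)O)=C\c1ccc(cc1)O` and the furan is `[cH:2]1o[cH:9][cH:3][cH:8]1`. In the substrate, C1 and C4 are the two carbons of a double bond. C1 carries a carbonyl group, and the far side of that carbonyl leads into an enol chain that ends in a hydroxyphenyl ring. C4 carries a phenyl ring with two hydroxyl groups. In the furan, C9 and C2 each sit next to the ring oxygen and each bear one hydrogen, while C3 and C8 lie between them.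

Comparing the two sides, C4-C9 and C1-C2 form. C3-C8 becomes double, and C1-C4, C9-C3 and C8-C2 each drop to a single bond. The ring oxygen remains bonded to C9 and C2 in the product, where it bridges them.

In kind, the step is a Diels-Alder reaction.

Two questions are open at the transition state. Are the two new bonds equally long there, and how far has each of the other bonds changed? C1-C2 at the transition state, 2.12 Å, is longer than C4-C9, 2.08 Å. For comparison, how long are the new bonds in the product? The calculation finds C4-C9 of length 1.57 Å at the path's end and C1-C2 measuring 1.56 Å at the path's end.

Charges and Wiberg bond orders were computed with GFN2-xTB. The new bonds at the transition state carry a bond order of 0.39 for C4-C9 in the transition structure and a bond order of 0.36 for C1-C2. The double bond of the substrate shows a bond order of 1.37 for C1-C4. The furan ring shows a bond order of 1.29 for C9-C3, a bond order of 1.56 for C3-C8 and a bond order of 1.30 for C8-C2.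

Which partner gives electrons? The furan has given up electron density at the saddle point, and the substrate has taken up electron density at the saddle point.

How large is the barrier, and where does the step end?

Behind geometries and energies stands OrbMol v2 (a neural network potential). The potential mimics ωB97M-V/def2-TZVPD. A small network trained on similar steps at the potential's target DFT level corrected both geometries and energies. The scale is gas-phase electronic energy, from the complex of both partners. The computation gives a 26.1 kcal/mol barrier. For the overall step, the computed figure is a reaction energy of -4.0 kcal/mol between the minima at either end. The start is one located arrangement of the partners, in one conformer, which need not be the lowest. The carbonyl group on the alkene lies away from the diene (exo), and the other approach is not told here.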